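Two bonds have to be made in `CCC(=O)[C:3]#[N+:2][S-:7].CC(C)(C)[C:6]#[CH:5]>>CCC(=O)[c:3]1[n:2][s:7][c:6](C(C)(C)C)[cH:5]1`: C3-C5 and S7-C6. Neither exists on the left-hand side, and on the right-hand side each is a bond of the ring. No bond is broken outright. Two other bonds change their order: C3-N2 and C5-C6, each drawn as a triple bond on the left and as a ring bond on the right.

The step drawn here, read from left to right, is a 1,3-dipolar cycloaddition of a nitrile sulfide to an alkyne.

The partners can be read off the drawing. In `CCC(=O)[C:3]#[N+:2][S-:7]` the chain runs from C3 through N2 to S7, with a formal positive charge on N2 and a formal negative charge on S7, and C3 carries the carbonyl group with its ethyl group. In `CC(C)(C)[C:6]#[CH:5]` the triple bond joins C5, which bears a hydrogen, to C6, which bears the tert-butyl group. C3 is to be joined to C5, and S7 to C6. The drawn product `CCC(=O)[c:3]1[cH:5][c:6](C(C)(C)C)[s:7][n:2]1` holds a five-membered ring. Its ring atoms run C3, N2, S7, C6, C5, with the carbonyl group on C3 and the tert-butyl group on C6, and C5 keeps its hydrogen.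

The drawing leaves the path open. Two conventions apply to all that comes. Barriers are counted from the complex of the two partners; unless something else is named they are given in electronic energy, in the gas phase, at B3LYP-D3(BJ)/def2-SVP. By bond order is meant the Wiberg bond order in the IAO basis.

The path is followed here from the reactant end, with an eye on C3 and C5 and on S7 and C6. 1% into the stretch of the path in which the bonds change, the electronic energy at B3LYP-D3(BJ)/def2-SVP in the gas phase stands at 4.6 kcal/mol above the complex of the two partners; C3-C5 is 2.42 Å long (bond order 0.10), S7-C6 is 3.61 Å long (0.04).

In how many stages does the path run? The path runs in one stage. Where does the transition state lie? The transition state lies at 14% of the stretch of the path in which the bonds change, and judged by how far the bond changes have come, the transition state is early. How high is the barrier? The calculation gives a barrier in electronic energy above the complex of the two partners at B3LYP-D3(BJ)/def2-SVP in the gas phase that comes to 6.8 kcal/mol. Beside it stands a barrier in electronic energy above the complex of the two partners at ωB97M-V/def2-TZVP//B3LYP-D3(BJ)/def2-SVP in the gas phase that comes to 11.2 kcal/mol.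

Do C3-C5 and S7-C6 change together or one after the other? Along the path S7-C6 lags behind C3-C5. In the calculation, C3-C5 reaches half of its change at 25% of the stretch of the path in which the bonds change, and S7-C6 reaches half of its change at 56% of that stretch.

Then C3-C5 and S7-C6 come up again. 51% into the stretch of the path in which the bonds change, the electronic energy at B3LYP-D3(BJ)/def2-SVP in the gas phase stands at 15.2 kcal/mol below the complex of the two partners; C3-C5 is 1.51 Å long (bond order 0.97), S7-C6 is 2.92 Å long (0.53).

The point at 51% of that stretch is not the path's end: its energy stands 64.1 kcal/mol above the minimum at the product end of the path. The calculation arrives at a reaction energy in electronic energy between the minima at the two ends of the path at B3LYP-D3(BJ)/def2-SVP in the gas phase that comes to -79.3 kcal/mol. For steps of this kind the more reliable ωB97M-V/def2-TZVP puts the reaction energy about 8 kcal/mol lower than B3LYP-D3(BJ)/def2-SVP does, which would make it about -87 kcal/mol for this step.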